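What sits on the reacting atoms in `[CH:4]#[N+:1][S-:8].Cc1cccc([C:3](C)=[O:9])c1>>Cc1cccc([C@:3]2(C)[S:8][N:1]=[CH:4][O:9]2)c1`? As drawn, from left to right, this step is a 1,3-dipolar cycloaddition of a nitrile sulfide to a carbonyl group.

Which groups does `[CH:4]#[N+:1][S-:8]` carry? Its three heavy atoms form a chain, C4, N1, S8. C4 bears one hydrogen and is joined to N1 by a triple bond. N1 stands in the middle of the chain with a formal positive charge and carries no substituent. S8 closes the chain with a formal negative charge and likewise carries no substituent.

What does the ketone `C[C:3](=[O:9])c1cccc(C)c1` bring? Its carbonyl carbon, C3, is joined to O9 by a double bond. C3 also bears a methyl group and a benzene ring, and that ring holds a second methyl group, meta to C3. O9 bears nothing beyond its bond to C3.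

Which bonds change between these atoms? Two bonds form. At the carbon end of the chain, C4-O9 forms. At the sulfur end, S8-C3 forms. The two ends of the chain thus join the two ends of the carbonyl group. O9-C3 drops to a single bond, and C4-N1, a triple bond as drawn on the left, stands as a double bond on the right.

What is new in `Cc1cccc([C@@:3]2(C)[O:9][CH:4]=[N:1][S:8]2)c1`? Its new ring has five members: two carbons, one oxygen, one nitrogen and one sulfur. C3 now bears four different groups and is a stereocentre as drawn, and C4 keeps its hydrogen. The product is drawn with no formal charges.

The geometries come from B3LYP-D3(BJ)/def2-SVP; the barriers, electronic energies in the gas phase, count from the separated molecules. At B3LYP-D3(BJ)/def2-SVP this step's barrier is 5.3 kcal/mol, at ωB97M-V/def2-TZVP 9.4 kcal/mol: a move by +4.1 kcal/mol. The 42 steps of its class computed alike show +2.8 kcal/mol in the median for that change, eight of ten between +2.0 kcal/mol and +3.9 kcal/mol: this step lies over the upper end of that span. For a next step of this class computed alike: add the class's median to the barrier at B3LYP-D3(BJ)/def2-SVP and allow for 1.1 kcal/mol: in eight of ten or more of these steps the sum lay that near the barrier at ωB97M-V/def2-TZVP. For this step the sum is 8.1 kcal/mol and the barrier at ωB97M-V/def2-TZVP 9.4 kcal/mol: 1.3 kcal/mol apart, outside the allowance; taken as it is, the barrier at B3LYP-D3(BJ)/def2-SVP misses that at ωB97M-V/def2-TZVP by 4.1 kcal/mol; this step is itself among the 42 steps counted.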